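Let us put the reaction on the board: `O=c1o[cH:9][c:5](C(F)(F)F)[cH:3][cH:7]1.FC(F)[C:2]#[CH:6]>>O=C1O[C@H:9]2[C:5](C(F)(F)F)=[CH:3][C@@H:7]1[CH:6]=[C:2]2C(F)F`. On the ring of `O=c1[cH:7][cH:3][c:5](C(F)(F)F)[cH:9]o1` we see a trifluoromethyl group on C5. C5 is bonded to C9, and C9 also carries the ring oxygen. C7 is bonded to the carbonyl carbon. We vary one thing, the group on C2, an atom that gains a bond: `[CH:6]#[C:2]C(F)F` has the difluoromethyl group there, and `[CH:6]#[CH:2]` has a hydrogen. Two bonds form, C7-C6 and C9-C2. As drawn, C3-C5 rises to a double bond, while C7-C3 and C5-C9 each drop to a single bond and C2-C6 drops from a triple to a double bond. C2 ends up bonded to C9, right next to C5.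

The forecaster reasoned that the ring would be poor in electrons and would pair best through the occupied orbital of the alkyne. It reasoned that the difluoromethyl group would lower that orbital and weaken the interaction. The group on C2 would also sit close to the trifluoromethyl group and the ring oxygen, at some penalty in energy. The bare alkyne should need the least bending to reach the bonding geometry. The forecaster concluded that the hydrogen member would have the lower barrier, and it guessed a size for the gap.

Barriers are counted from the separated molecules; unless something else is named they are given in electronic energy, in the gas phase, at ωB97M-V/def2-TZVP//B3LYP-D3(BJ)/def2-SVP. The blind forecast that the hydrogen member would have the lower barrier does not hold: the barrier in electronic energy above the separated molecules at ωB97M-V/def2-TZVP//B3LYP-D3(BJ)/def2-SVP in the gas phase for the hydrogen member, 22.6 kcal/mol, is higher than that for the difluoromethyl member, 20.7 kcal/mol. As for the gap, the blind forecast of 1.5 kcal/mol for the gap by which the hydrogen member would lie below the other, both barriers taken in electronic energy above the separated molecules at ωB97M-V/def2-TZVP//B3LYP-D3(BJ)/def2-SVP in the gas phase, came out 3.4 kcal/mol too large. Setting the two members side by side, the barrier in electronic energy above the separated molecules at ωB97M-V/def2-TZVP//B3LYP-D3(BJ)/def2-SVP in the gas phase of the difluoromethyl member lies 1.9 kcal/mol below that of the hydrogen member.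

Now we turn to each transition state. The group stands on C2, and we look at C9-C2. C9-C2 at the transition state of the hydrogen member, 2.16 Å, is shorter than that bond at the transition state of the difluoromethyl member, 2.20 Å. At the other new bond, C7-C6 at the transition state of the hydrogen member, 2.31 Å, is longer than that bond at the transition state of the difluoromethyl member, 2.27 Å. Inside the hydrogen member, C9-C2 at the transition state of the hydrogen member, 2.16 Å, is shorter than C7-C6, 2.31 Å. Inside the difluoromethyl member, C7-C6 at the transition state of the difluoromethyl member, 2.27 Å, is longer than C9-C2, 2.20 Å.

Next we ask how far the bonds have come. Bond orders are Wiberg bond orders in the IAO basis, at B3LYP-D3(BJ)/def2-SVP. The two members are about the same in the share of its change in bond order that C7-C6 has made and the share of its change in bond order that C9-C2 has made, all at the transition state. Within the difluoromethyl member, at the transition state of the difluoromethyl member, C9-C2 and C7-C6 are about equally far along. On the position along the path, the transition state is early in both members.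

Now we go to the product end of the step. The reaction energy in electronic energy between the separate, relaxed molecules of the two sides at ωB97M-V/def2-TZVP//B3LYP-D3(BJ)/def2-SVP in the gas phase for the difluoromethyl member, -44.5 kcal/mol, is lower than that for the hydrogen member, -41.0 kcal/mol. Back to the two barriers once more: the barrier in electronic energy above the separated molecules at B3LYP-D3(BJ)/def2-SVP in the gas phase for the hydrogen member, 18.4 kcal/mol, is higher than that for the difluoromethyl member, 15.6 kcal/mol.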